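Look with me at the two molecules as drawn. The azide `C[N:7]=[N+:6]=[N-:8]` carries a methyl group on N7, next comes the central N6 with its formal positive charge, and N8 at the open end bears the formal negative charge. The alkene `[CH2:5]=[C:3](C)CC` has a methyl and an ethyl group on C3, while C5 is a plain methylene end. In the product `CC[C@@:3]1(C)[CH2:5][N:8]=[N:6][N:7]1C` you find N7 joined to C3 and N8 joined to C5. Two bonds form, N7-C3 and N8-C5, and at the transition state the reacting atoms form a ring of five atoms. C3-C5 drops to a single bond, and so does N6-N7. Note also that C3 now holds four different groups, so it is a stereocentre.

How high is the barrier of this step? And is there just one number that answers to that name? Before any energy you need a convention: barriers are counted from the separated molecules; unless something else is named they are given in electronic energy, in the gas phase, at ωB97M-V/def2-TZVP//B3LYP-D3(BJ)/def2-SVP.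

With that settled, the saddle point stands at a barrier of 20.9 kcal/mol in electronic energy above the separated molecules at ωB97M-V/def2-TZVP//B3LYP-D3(BJ)/def2-SVP in the gas phase. This is the bare starting value, and now we walk through the kinds of energy one at a time.

What does the zero-point energy do? The frequencies say that going from electronic energy to electronic energy with zero-point energy at B3LYP-D3(BJ)/def2-SVP in the gas phase moves the barrier, counted from the separated molecules, by 1.0 kcal/mol, which counts as about the same. And the enthalpy? Here going from electronic energy to enthalpy at B3LYP-D3(BJ)/def2-SVP in the gas phase moves the barrier, counted from the separated molecules, by 0.4 kcal/mol, which counts as about the same.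

Now comes the step that you must watch. What happens on the way to free energy? In the harmonic treatment, going from electronic energy to free energy (harmonic, 1 atm) at B3LYP-D3(BJ)/def2-SVP in the gas phase raises the barrier, counted from the separated molecules, by 13.3 kcal/mol. The value you then quote is a barrier of 34.2 kcal/mol in free energy (harmonic, 1 atm) above the separated molecules at ωB97M-V/def2-TZVP//B3LYP-D3(BJ)/def2-SVP in the gas phase.

Does the treatment of the low modes matter? With the alternative treatment the calculation gives a barrier of 34.6 kcal/mol in free energy (low modes after Grimme, 1 atm) above the separated molecules at ωB97M-V/def2-TZVP//B3LYP-D3(BJ)/def2-SVP in the gas phase.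

One choice remains, the standard state. The standard state of a free energy for dissolved species is a fixed concentration of one mole per litre for every species, where the gas convention fixes a pressure. What does the same saddle point look like under that convention? For the harmonic treatment you get a barrier of 32.3 kcal/mol in free energy (harmonic, 1 M) above the separated molecules at ωB97M-V/def2-TZVP//B3LYP-D3(BJ)/def2-SVP in the gas phase. For the other treatment of the low modes you get a barrier of 32.7 kcal/mol in free energy (low modes after Grimme, 1 M) above the separated molecules at ωB97M-V/def2-TZVP//B3LYP-D3(BJ)/def2-SVP in the gas phase.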